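`C/[N:8]=[N+:5](\C)[N-:6]C(=O)C(F)(F)F.C/[CH:7]=[CH:4]/CC#N>>C[N:8]1[N:5](C)[N:6](C(=O)C(F)(F)F)[C@H:4](CC#N)[C@H:7]1C`

`C/[N:8]=[N+:5](\C)[N-:6]C(=O)C(F)(F)F.C/[CH:7]=[CH:4]/C>>C[N:8]1[N:5](C)[N:6](C(=O)C(F)(F)F)[C@H:4](C)[C@H:7]1C`

The two reactions shown share their class: either one, taken from left to right as drawn, is a 1,3-dipolar cycloaddition of an azimine to an alkene.

Both reactions have the same azimine on the left-hand side, an open chain of three nitrogen atoms. N8 carries a methyl group and is drawn double-bonded to N5, which carries a methyl group and a formal positive charge; N6 carries a trifluoroacetyl group and a formal negative charge. The partner on the left-hand side of each reaction is an open-chain alkene with a double bond between C7 and C4, and C7 bears a methyl group. The right-hand side of each reaction is one molecule with a saturated ring of five atoms: N8, N5, N6, C4 and C7. Two bonds form in both members: N8-C7 and N6-C4. C7-C4 drops to a single bond, N8-N5 drops to a single bond, and the formal charges on N5 and N6 are gone from the drawing. The one changed group stands on C4. In the cyanomethyl member, C4 bears a methylene carbon that carries the cyano group; in the methyl member, C4 bears a methyl group. On the left-hand side this group sits on an alkene carbon, directly on an atom whose bonds change. On the right-hand side it sits on the ring carbon C4, which is bonded to N6 and C7. In the cyanomethyl member the cyano group itself stands one atom removed from C4.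

Only the kind of energy changes; level and medium stay B3LYP-D3(BJ)/def2-SVP and the gas phase; reactants and products keep the structures optimised at B3LYP-D3(BJ)/def2-SVP, where their harmonic frequencies are computed as well; which member has the lower, that is the more negative, reaction energy is said only for differences above 1.0 kcal/mol; for both members the reaction energy is taken between the separate, relaxed molecules of the two sides, right-hand side less left-hand side; in the free energies the temperature is 298.15 K and each molecule is an ideal gas at 1 atm; where two molecules become one, the free motion of two is traded for vibration in one, and the entropy so lost puts the reaction energy in free energy above the electronic one.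

In electronic energy the cyanomethyl member shows a reaction energy of -49.3 kcal/mol, the methyl member one of -44.2 kcal/mol; the two differ by 5.1 kcal/mol, with the cyanomethyl member the lower.

The cyanomethyl member has a reaction energy of -28.7 kcal/mol in free energy, the methyl member one of -24.6 kcal/mol, so that the cyanomethyl member lies 4.1 kcal/mol lower.

Subtracting the cyanomethyl member's reaction energy from the methyl member's gives the energy of a formal exchange: the methyl member's reaction forwards, the cyanomethyl member's backwards.

From electronic energy to free energy, +20.6 kcal/mol is the shift of the cyanomethyl member's reaction energy and +19.6 kcal/mol that of the methyl member's; that takes the difference from +5.1 kcal/mol to +4.1 kcal/mol: a change of 1.0 kcal/mol.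

In this class, where 289 pairs of 214 reactions are counted, a reaction energy shifts by 19.2 kcal/mol in the median, a difference by 0.6 kcal/mol (sizes only); eight in ten differences change by 1.0 kcal/mol at most; for the 224 pairs that can be ranked in electronic energy, the ranking in free energy is the same in 208, reversed in none and too close to call in 16; this pair is part of that count.

In the case of one more pair from this class, carry the difference in electronic energy over unchanged; eight times out of ten the difference in free energy lies within 1.0 kcal/mol of that; in 208 of the 224 ranked pairs the lower member stays the same; single reaction energies are shifted at least twice as much, 19.2 kcal/mol against 0.6 kcal/mol in the median; the counts compare one setting with the other and give no verdict on the harmonic treatment.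

For this pair the rule is off by 1.0 kcal/mol, a miss within the 1.0 kcal/mol that covers eight pairs in ten; the cyanomethyl member stays the lower member, in electronic energy and in free energy.

How often such an estimate holds was counted on some computed cases of the class; for further cases it may hold less often.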